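`C[C:2]#[N+:6][S-:9].COC(=O)O[CH:5]=[C:3](C)C>>COC(=O)O[C@@H:5]1[C:2](C)=[N:6][S:9][C:3]1(C)C`

`C[C:2]#[N+:6][S-:9].C[C:3](C)=[CH:5]CC#N>>C[C:2]1=[N:6][S:9][C:3](C)(C)[C@@H:5]1CC#N`

Taken from left to right as drawn, each of the two reactions is a 1,3-dipolar cycloaddition of a nitrile sulfide to an alkene.

Both reactions start from the same nitrile sulfide, a chain running C2, N6, S9, with a methyl group on C2 and a triple bond between C2 and N6. Its partner on the left-hand side is an alkene with a C5-C3 double bond, where C3 carries two methyl groups and C5 carries one hydrogen and the group that varies. The right-hand side of each reaction is a single molecule, a five-membered ring made of three carbons, one nitrogen and one sulfur. It has two bonds that the left-hand side lacks: C2-C5 forms and S9-C3 forms. No drawn connection between atoms is gone. C2-N6 drops from a triple to a double bond, and C5-C3 drops to a single bond. The changed group sits directly on C5, one of the atoms whose bonds change, on both sides of each reaction. In the methoxycarbonyloxy member it is attached to C5 through an oxygen atom. In the cyanomethyl member it is attached through a methylene carbon, and the cyano group stands on that methylene. In the ring, C5 stands between C2 and C3.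

Two reaction energies within 1.0 kcal/mol of each other are too close to call; otherwise the more negative one is named as the lower; the four reaction energies are electronic energies, computed at B3LYP-D3(BJ)/def2-SVP; for both members the reaction energy is taken between the separate, relaxed molecules of the two sides, right-hand side less left-hand side; the structures of reactants and products were optimised once, in the gas phase, and both media use them.

The reaction energies in the gas phase are -41.1 kcal/mol (the methoxycarbonyloxy member) and -42.1 kcal/mol (the cyanomethyl member); neither is named as the lower, since 1.0 kcal/mol is too close to call.

In a conductor-like polarizable continuum model of acetonitrile the reaction energy of the methoxycarbonyloxy member is -37.3 kcal/mol and that of the cyanomethyl member -38.6 kcal/mol; the difference comes to 1.3 kcal/mol, and the lower value belongs to the cyanomethyl member.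

The difference, the cyanomethyl member's reaction energy less the methoxycarbonyloxy member's, is itself a reaction energy: that of a formal exchange, the cyanomethyl member's reaction run forwards and the methoxycarbonyloxy member's run backwards.

On going from the gas phase to the conductor-like model of acetonitrile the reaction energy of the methoxycarbonyloxy member shifts by +3.8 kcal/mol, the one of the cyanomethyl member by +3.5 kcal/mol; the difference between the two changes by 0.3 kcal/mol, from -1.0 kcal/mol to -1.3 kcal/mol.

The count for this class covers 1,131 pairs built from 621 reactions: by size, reaction energies shift by 2.7 kcal/mol in the median and differences change by 0.8 kcal/mol; eight in ten differences change by no more than 1.6 kcal/mol; a lower member can be named in the gas phase in 879 pairs: in the conductor-like model of acetonitrile the same member is lower in 811, the other in 2, and the call is too close in 66; this pair is one of the pairs counted for the class.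

Looking ahead to the next pair of this class, take the difference in the conductor-like model of acetonitrile to be its value in the gas phase: within 1.6 kcal/mol of that value eight times out of ten; in 811 of the 879 ranked pairs the lower member stays the same; one reaction energy alone shifts by 2.7 kcal/mol in the median, at least double the 0.8 kcal/mol of a difference; whether the continuum model is right in itself, these counts do not say.

This pair: a change of 0.3 kcal/mol in the difference, within the 1.6 kcal/mol that covers eight pairs in ten; and a ranking is possible in the conductor-like model of acetonitrile (the cyanomethyl member lower) but not in the gas phase.

How often such an estimate holds was counted on some computed cases of the class; for further cases it may hold less often.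

With the geometries unchanged, a better level, ωB97M-V/def2-TZVP, gives gas-phase reaction energies of -48.3 kcal/mol for the methoxycarbonyloxy member and -48.9 kcal/mol for the cyanomethyl member.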